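`[CH:2]#[N+:6][NH-:8].CC(=O)OC[C:3]1=[CH:9]CCCC1>>CC(=O)OC[C@:3]12CCCC[C@H:9]1[CH:2]=[N:6][NH:8]2`

`[CH:2]#[N+:6][NH-:8].CCC[C:3]1=[CH:9]CCCC1>>CCC[C@:3]12CCCC[C@H:9]1[CH:2]=[N:6][NH:8]2`

As drawn, from left to right, either reaction is a 1,3-dipolar cycloaddition of a nitrile imine to an alkene.

Both reactions use the same nitrile imine, `[CH:2]#[N+:6][NH-:8]`: C2 carries one hydrogen and is triply bonded to N6, N6 bears the formal positive charge, and N8 carries one hydrogen and the formal negative charge. Its partner in each case is a cyclohexene whose ring double bond runs between C3 and C9; C9 carries a hydrogen and C3 carries a substituent. Two new bonds form in each reaction: C2-C9 joins the carbon end of the nitrile imine to the hydrogen-bearing alkene carbon, and N8-C3 joins the nitrogen end to the substituted alkene carbon. No bond breaks outright. C9-C3 drops to a single bond and C2-N6 drops to a double bond. The one group that is changed stands directly on C3, an atom that gains a bond: in the acetoxymethyl member, `CC(=O)OC[C:3]1=[CH:9]CCCC1`, it is a methylene carrying the oxygen of an acetate ester, and in the propyl member, `CCC[C:3]1=[CH:9]CCCC1`, a straight three-carbon chain. The products, `CC(=O)OC[C@:3]12CCCC[C@H:9]1[CH:2]=[N:6][NH:8]2` for the acetoxymethyl member and `CCC[C@:3]12CCCC[C@H:9]1[CH:2]=[N:6][NH:8]2` for the propyl member, each hold a new five-membered ring of C2, N6, N8, C3 and C9, fused to the six-membered carbocycle along C9-C3.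

Every barrier below is an electronic energy in the gas phase; no structure is optimised anew for either level: the geometries are those of B3LYP-D3(BJ)/def2-SVP; a barrier means, for both members, the height above the separated molecules; gaps of 1.0 kcal/mol or less are left uncalled.

At B3LYP-D3(BJ)/def2-SVP the calculation gives 4.0 kcal/mol for the acetoxymethyl member and 7.4 kcal/mol for the propyl member: the two lie 3.4 kcal/mol apart, and the acetoxymethyl member has the lower barrier.

At B3LYP-D3(BJ)/def2-TZVP the barrier is 8.4 kcal/mol for the acetoxymethyl member and 10.1 kcal/mol for the propyl member, a gap of 1.7 kcal/mol with the acetoxymethyl member as the lower.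

Set against B3LYP-D3(BJ)/def2-SVP, B3LYP-D3(BJ)/def2-TZVP moves the acetoxymethyl member's barrier by +4.4 kcal/mol and the propyl member's by +2.7 kcal/mol; the gap between the two, counted as the propyl member's barrier less the acetoxymethyl member's, changes from +3.4 kcal/mol to +1.7 kcal/mol, by 1.7 kcal/mol.

Over 51 counted pairs, made of 66 reactions of this class, 2.6 kcal/mol is the median size of a barrier's move and 0.2 kcal/mol that of a gap's; eight of ten gaps move by 0.4 kcal/mol or less; 34 of the pairs have a gap that is called at B3LYP-D3(BJ)/def2-SVP: at B3LYP-D3(BJ)/def2-TZVP the order is kept in 31 of these, turned round in none and too close to call in 3; this pair is one of those counted.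

If a further pair of this class is in question, the estimate of the gap at B3LYP-D3(BJ)/def2-TZVP is the gap at B3LYP-D3(BJ)/def2-SVP, to within 0.4 kcal/mol in eight cases of ten; a single barrier is another matter: its median move, 2.6 kcal/mol, is at least twice the gap's, 0.2 kcal/mol; what is counted is what the change of level does to a pair's gap, not the error of either level.

The gap of this pair moves by 1.7 kcal/mol, which lies beyond the 0.4 kcal/mol that covers eight cases of ten; the order of the two holds, with the acetoxymethyl member the lower at B3LYP-D3(BJ)/def2-SVP as at B3LYP-D3(BJ)/def2-TZVP.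

How often such an estimate holds was counted on some computed cases of the class; for further cases it may hold less often.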